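How high is the barrier of `CCC[C:10](=[C:4]=[O:9])[C:1](C)=[O:2].[CH:7]#[CH:6]>>CCC[c:10]1[c:4](=[O:9])[cH:6][cH:7][o:2][c:1]1C`, and what does its transition state look like?

The forecaster thought of C4 at once: the central ketene carbon should be strongly electrophilic and should receive an alkyne carbon readily.

Before we follow that thought any further, let us read the drawing together, as you would with a pencil in hand. As drawn, from left to right, this step is a [4+2] cycloaddition of an alpha-oxoketene with an alkyne to a 4H-pyran-4-one. Partner A is `CCC[C:10](=[C:4]=[O:9])[C:1](C)=[O:2]`, which bears C1, O2, C4, O9 and C10, and partner B is `[CH:7]#[CH:6]`, which bears C6 and C7. In partner A, the ketone oxygen O2 is double-bonded to C1, which carries a methyl group. C1 is joined to C10, which carries the propyl group. C10 is double-bonded to the ketene carbon C4, and C4 is double-bonded to O9. Partner B is acetylene, with a triple bond between C6 and C7. Two bonds form, O2-C7 and C4-C6. Count the atoms of the product `CCCc1c(C)occc1=O` and you find a six-membered ring. Keep that drawing in front of you; every number further on refers to these labels.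

Now back to the reasoning from the structures. The forecaster judged the ketone oxygen O2 to be a weaker bonding partner toward the unactivated carbon C7. It expected O2-C7 to be the longer of the two forming bonds at the transition state. It expected C4-C6 to be the shorter one. The forecaster pictured a geometry closer to the separated molecules than to the ring. It reasoned that a strongly downhill step should have an early transition state. The forecaster reasoned that acetylene would be a poor reactant with its stiff triple bond and no activating group. It thought that the reactive ketene would keep the climb within bounds. The forecaster guessed one firm figure for the barrier from these two considerations.

Let us go through the calculation one item at a time, beginning with the shape of the path. The path runs in one stage.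

Take the carbon end of the ring closure now: the optimised structure has C4-C6 measuring 2.08 Å at the transition state. The forecast of 2.05 Å for C4-C6 came out 0.03 Å too short, which counts as a hit. Then comes the oxygen end, where the calculation shows O2-C7 measuring 2.18 Å. The forecast of 2.50 Å for O2-C7 came out 0.32 Å too long. For scale, the finished ring has O2-C7 measuring 1.35 Å at the product end of the path and C4-C6 measuring 1.46 Å.

Lengths are one way of looking at a bond, and electrons are another. Bond orders are Wiberg bond orders in the IAO basis and charges are IAO charges, at B3LYP-D3(BJ)/def2-SVP. The bond order of O2-C7 at the transition state, 0.19, is smaller than that of C4-C6, 0.33. Set against the whole path, O2-C7 stands at 16% of its change in bond order at the transition state, and C4-C6 stands at 31% of its change in bond order. On average the two forming bonds stand at 23% of their change in bond order. Now the look of the saddle point. The blind forecast that the transition state would be early holds: the saddle point is early.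

Other bonds of the two molecules deserve a look as well. Within partner A the calculation reports a C1-C10 bond order of 1.21 at the transition state, a C10-C4 bond order of 1.41 and an O2-C1 bond order of 1.60. The ketene end of that molecule has a C4-O9 bond order of 1.94, and partner B has a C7-C6 bond order of 2.54. One further quantity belongs to this point of the path, the flow of charge between the molecules. Partner A has taken up 0.12 e of charge at the transition state, and partner B has given up 0.12 e of charge at the transition state.

That leaves the energies, which is where your question began. The level is ωB97M-V/def2-TZVP//B3LYP-D3(BJ)/def2-SVP in the gas phase and the energies are given in electronic energy, unless something else is named; a barrier is counted from the separated molecules. The step as a whole has a -59.0 kcal/mol reaction energy in electronic energy between the separate, relaxed molecules of the two sides at ωB97M-V/def2-TZVP//B3LYP-D3(BJ)/def2-SVP in the gas phase. Distortion and interaction come next, as they tell you what the climb is made of. The 18.7 kcal/mol of electronic energy to distort partner A, the 7.4 kcal/mol of electronic energy to distort partner B and the electronic interaction energy of -7.9 kcal/mol between them add up to the barrier of 18.2 kcal/mol in electronic energy above the separated molecules at B3LYP-D3(BJ)/def2-SVP in the gas phase. The electronic distortion energy of partner A at B3LYP-D3(BJ)/def2-SVP in the gas phase, 18.7 kcal/mol, is larger than that of partner B, 7.4 kcal/mol. Finally, the answer to the first half of your question is a barrier in electronic energy above the separated molecules at ωB97M-V/def2-TZVP//B3LYP-D3(BJ)/def2-SVP in the gas phase that comes to 25.0 kcal/mol. The blind forecast of 27.0 kcal/mol for the barrier in electronic energy above the separated molecules at ωB97M-V/def2-TZVP//B3LYP-D3(BJ)/def2-SVP in the gas phase came out 2.0 kcal/mol too high, which counts as a hit.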